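Exam question: for the step `c1ccc([C:4]#[N+:1][S-:5])cc1.COB(OC)[CH:7]=[CH2:8]>>COB(OC)[C@@H:7]1[S:5][N:1]=[C:4](c2ccccc2)[CH2:8]1`, which bonds change, where does the transition state lie, how high is the barrier, and what is the reaction energy?

Answer: C4-C8 and S5-C7 have to be made, and each is a new bond. The drawing shows no bond broken outright. C8-C7 drops to a single bond, and C4-N1, drawn as a triple bond on the left, is drawn as a double bond on the right. As drawn, from left to right, this step is a 1,3-dipolar cycloaddition of a nitrile sulfide to an alkene.

Now read the left side atom by atom. In `[S-:5][N+:1]#[C:4]c1ccccc1`, C4 carries the phenyl group and is bonded to N1, N1 carries the formal positive charge, and S5 at the other end carries the formal negative charge. In `[CH2:8]=[CH:7]B(OC)OC`, C7 carries the dimethoxyboryl group through boron, and C8 is the methylene end of the double bond to C7. The two methoxy groups stay on boron, and the phenyl ring stays whole as drawn.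

The product `COB(OC)[C@H:7]1[CH2:8][C:4](c2ccccc2)=[N:1][S:5]1` is drawn with a five-membered ring. That ring runs from C7 to S5, N1, C4 and C8 and back to C7. C4 ends up bonded to the phenyl ring, N1 and C8, and S5 ends up bonded to N1 and C7. C7 keeps boron and its one hydrogen, and C8 keeps its two hydrogens.

By bond order is meant the Wiberg bond order in the IAO basis. What follows is electronic energy at B3LYP-D3(BJ)/def2-SVP in the gas phase, with each barrier counted from the complex of the two partners, wherever nothing else is named. The pairs of atoms to watch along the path are C4 with C8 and S5 with C7. In the calculation, 3% into the stretch of the path in which the bonds change, the electronic energy at B3LYP-D3(BJ)/def2-SVP in the gas phase stands at 6.7 kcal/mol above the complex of the two partners; C4-C8 is 2.67 Å long (bond order 0.06), S5-C7 is 3.07 Å long (0.05).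

Where does the transition state lie? 31% of the stretch of the path in which the bonds change lies before the transition state. How far have the forming bonds changed at that transition state, as measured by bond order? The two forming bonds have made 23% of their change in bond order at the transition state, on average: by that measure (under 40% early, over 60% late) it is early; where it lies on the way, in per cent of the stretch, is another measure. How high is the barrier? The calculation gives a 10.1 kcal/mol barrier at B3LYP-D3(BJ)/def2-SVP in the gas phase, in electronic energy, above the complex of the two partners and a 12.3 kcal/mol barrier at ωB97M-V/def2-TZVP//B3LYP-D3(BJ)/def2-SVP in the gas phase, in electronic energy, above the complex of the two partners. The path runs in one stage.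

Now look again at C4-C8 and S5-C7. Along the computed path, 98% into the stretch of the path in which the bonds change, the electronic energy at B3LYP-D3(BJ)/def2-SVP in the gas phase stands at 27.5 kcal/mol below the complex of the two partners; C4-C8 is 1.54 Å long (bond order 0.97), S5-C7 is 2.10 Å long (0.82). From the point at 98% of that stretch the energy has 6.1 kcal/mol yet to fall to the minimum at the product end of the path. The step has a -33.6 kcal/mol reaction energy at B3LYP-D3(BJ)/def2-SVP in the gas phase, in electronic energy, between the minima at the two ends of the path. For steps of this kind the more reliable ωB97M-V/def2-TZVP puts the reaction energy about 10 kcal/mol lower than B3LYP-D3(BJ)/def2-SVP does, which would make it about -44 kcal/mol for this step.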